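`O=[C:8]1[CH2:9][C:5](c2cccc(Cl)c2)=[C:6](Cl)[CH2:2][O:4]1>>O=[C:8]=[O:4].Clc1cccc([C:5](=[CH2:9])[C:6](Cl)=[CH2:2])c1`

`CC(C)[C:5]1=[C:6](Cl)[CH2:2][O:4][C:8](=O)[CH2:9]1>>CC(C)[C:5]([C:6](Cl)=[CH2:2])=[CH2:9].O=[C:8]=[O:4]`

Taken from left to right as drawn, the one reaction is a retro-hetero-Diels-Alder loss of carbon dioxide from a 3,6-dihydro-2-pyranone to a diene and so is the other.

The single change between the two structures is the group on C5: a 3-chlorophenyl ring in the 3-chlorophenyl member, an isopropyl group in the isopropyl member. On the left-hand side of each reaction stands one molecule, a six-membered ring of the atoms C8, C9, C5, C6, C2 and O4, with a carbonyl oxygen on C8, a chlorine on C6 and a ring double bond between C5 and C6. On the right-hand side stand two molecules: carbon dioxide, made up of C8, O4 and the carbonyl oxygen, and an open-chain diene whose carbon skeleton runs C9, C5, C6, C2. In both members, two bonds of the left-hand side are gone on the right: C9-C8 and C2-O4 break, and the right-hand side has no ring of these atoms. C9-C5 rises to a double bond, C6-C2 rises to a double bond, and O4-C8 rises to a double bond. C5-C6 drops to a single bond. The changed group stands on C5 on each side, and C5 is itself an atom whose bonds change: a ring atom between C9 and C6 on the left, the inner diene carbon joined to C9 and C6 on the right. Of the atoms of the two broken bonds, C9 is bonded to C5; C8 and C2 are each two bonds from it.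

A reaction energy is, for both members, the difference between the separate, relaxed molecules of the two sides, left-hand side subtracted from right-hand side; what is compared throughout is the reaction energy at B3LYP-D3(BJ)/def2-SVP in the gas phase; lower means further towards the negative; at 1.0 kcal/mol or less apart, two reaction energies are too close to call; neither kind of energy has structures of its own: structures and harmonic frequencies are those of B3LYP-D3(BJ)/def2-SVP; in the free energies the temperature is 298.15 K and each molecule is an ideal gas at 1 atm; one molecule ends as two in both reactions: translation and rotation are gained at the cost of vibration, a gain of entropy that the free energy counts and the electronic energy does not. In electronic energy, 3.0 kcal/mol is computed as the reaction energy of the 3-chlorophenyl member, 5.1 kcal/mol as that of the isopropyl member; the two differ by 2.1 kcal/mol, with the 3-chlorophenyl member the lower. The reaction energies in free energy are -11.7 kcal/mol (the 3-chlorophenyl member) and -8.9 kcal/mol (the isopropyl member); the two differ by 2.8 kcal/mol, with the 3-chlorophenyl member the lower. On paper, the isopropyl member's reaction forwards and the 3-chlorophenyl member's backwards add up to an exchange, whose energy is the isopropyl member's reaction energy less the 3-chlorophenyl member's. The 3-chlorophenyl member's reaction energy shifts by -14.7 kcal/mol between electronic energy and free energy; the isopropyl member's shifts by -14.0 kcal/mol; that takes the difference from +2.1 kcal/mol to +2.8 kcal/mol: a change of 0.7 kcal/mol. In this class, where 300 pairs of 247 reactions are counted, one reaction energy shifts by 14.4 kcal/mol and a pair's difference by 0.5 kcal/mol (median sizes); in eight pairs out of ten the difference changes by 1.2 kcal/mol at most; a lower member can be named in electronic energy in 215 pairs: in free energy the same member is lower in 176, the other in 1, and the call is too close in 38; this pair is part of that count. On a further pair from this class, take the difference as it stands in electronic energy and use that value in free energy: eight pairs out of ten stay within 1.2 kcal/mol; the ranking is kept in 176 of 215 ranked pairs; for a single reaction energy the median shift is 14.4 kcal/mol, two times the difference's 0.5 kcal/mol or more; the 1.2 kcal/mol reflects how the differences scatter, not how accurate the harmonic treatment is. This pair's own difference changes by 0.7 kcal/mol between the two settings, within the rule's 1.2 kcal/mol; in electronic energy as in free energy, the lower reaction energy belongs to the 3-chlorophenyl member.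

How often such an estimate holds was counted on some computed cases of the class; for further cases it may hold less often.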